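Here is the step `CC1C[C:1](C)(N)[CH:8]1[OH:3]>>CC(C[CH:1](C)N)[CH:8]=[O:3]`: which bonds change, and what does the calculation say of its barrier?

One bond forms and two break: C1-H3 forms, O3-H3 breaks and C1-C8 breaks, while C8-O3 rises to a double bond. What is called its class here: steps of two public data sets, computed anew, whose bonds form, break and change in order between the same elements and in the same pattern as this one's.

Let us read the reactant atom by atom. It is a cyclobutane, a ring of four carbons with no other kind of atom in it. C1 and C8 are neighbours in that ring. C1 carries no hydrogen: it bears a methyl group and an amino group, and its two ring bonds run to C8 and to the ring methylene. C8 bears one hydrogen and the hydroxyl group, whose oxygen is O3 and whose hydrogen is H3. The other ring bond of C8 runs to the unlabelled ring carbon that carries the second methyl group, and that carbon is joined to the methylene, which closes the ring. The molecule is therefore an alcohol at C8 and a primary amine at C1, on adjacent ring carbons. H3 and C1 share no bond in the reactant; the path between them runs through O3 and C8. The nitrogen bears two hydrogens on both sides of the arrow, and none of its bonds is among those that change.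

The product, `C[CH:1](N)CC(C)[CH:8]=[O:3]`, is an open chain with no ring. C8 and O3 are now an aldehyde group at its end, and C1 bears the former H3 in the place of C8.

On geometries from B3LYP-D3(BJ)/def2-SVP throughout: electronic energies in the gas phase, with barriers from the minimum at the reactant end of the path. This step's barrier is 75.8 kcal/mol at B3LYP/def2-SVP and 75.5 kcal/mol at B3LYP-D3(BJ)/def2-SVP: it moves by -0.3 kcal/mol. Among the 194 steps of its class computed alike the median move is 0.0 kcal/mol; between -0.4 kcal/mol and +0.4 kcal/mol lie eight of ten: this step lies inside that span. A small median move, 0.0 kcal/mol: what counts on a next step of this class computed alike is the allowance, 0.4 kcal/mol around the barrier at B3LYP/def2-SVP with the median added: it held in eight of ten or more of these steps. On this step itself 75.8 kcal/mol with the median added gives 75.8 kcal/mol, 0.3 kcal/mol from the 75.5 kcal/mol at B3LYP-D3(BJ)/def2-SVP: within that allowance; taken as it is, the barrier at B3LYP/def2-SVP misses that at B3LYP-D3(BJ)/def2-SVP by 0.3 kcal/mol; this step is itself among the 194 steps counted.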